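What sits on the reacting atoms? In the diene `[CH2:7]=[CH:5]/[CH:8]=[CH:9]\OC(C)=O`, C9 carries the ester oxygen and C7 is a bare methylene end. In the aldehyde `[O:3]=[CH:2]C(F)F`, the carbonyl carbon C2 bears the difluoromethyl group.

What does the step do to these atoms? The reaction as drawn is `CC(=O)O/[CH:9]=[CH:8]\[CH:5]=[CH2:7].FC(F)[CH:2]=[O:3]>>CC(=O)O[C@H:9]1[CH:8]=[CH:5][CH2:7][C@@H:2](C(F)F)[O:3]1`.

The step drawn here, read from left to right, is a hetero-Diels-Alder reaction of a diene with a heterodienophile.

Two new bonds appear, C7-C2 and C9-O3. C2-O3 drops to a single bond, as do C8-C9 and C7-C5, while C5-C8 rises to a double bond. The product holds a six-membered ring of C9, C8, C5, C7, C2 and O3.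

What should the structures promise? The forecaster reasoned that the ester oxygen on C9 would push electron density into the diene. It reasoned that the difluoromethyl group would pull density out of C2. With both effects at work, the barrier should sit appreciably below that of a simple diene and a simple aldehyde. The forecaster reasoned that one carbon-carbon and one carbon-oxygen sigma bond would replace one pi bond of each kind. It argued that the strong carbon-oxygen pi bond would leave a smaller gain than an all-carbon case.

How high is the saddle point? The transition state here is the exo one, with the reacting atoms in a ring of six.

What follows is electronic energy at ωB97M-V/def2-TZVP on geometries from B3LYP-D3(BJ)/def2-SVP in the gas phase, with each barrier counted from the separated molecules, wherever nothing else is named. The calculation gives a barrier that comes to 18.7 kcal/mol in electronic energy above the separated molecules at ωB97M-V/def2-TZVP//B3LYP-D3(BJ)/def2-SVP in the gas phase. The blind forecast of 22.0 kcal/mol for the barrier in electronic energy above the separated molecules at ωB97M-V/def2-TZVP//B3LYP-D3(BJ)/def2-SVP in the gas phase came out 3.3 kcal/mol too high.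

What happens to that figure as the kind of energy changes? Counting zero-point energy brings a barrier that comes to 20.9 kcal/mol in electronic energy with zero-point energy above the separated molecules at ωB97M-V/def2-TZVP//B3LYP-D3(BJ)/def2-SVP in the gas phase. At B3LYP-D3(BJ)/def2-SVP in the gas phase, electronic energy with zero-point energy in place of electronic energy raises the barrier, counted from the separated molecules, by 2.2 kcal/mol.

The enthalpy of activation is the difference in enthalpy between the saddle point and the separated molecules, with zero-point energy, thermal motion and the pressure-volume term included. For this saddle point, enthalpy yields a barrier that comes to 19.7 kcal/mol in enthalpy above the separated molecules at ωB97M-V/def2-TZVP//B3LYP-D3(BJ)/def2-SVP in the gas phase. At B3LYP-D3(BJ)/def2-SVP in the gas phase, enthalpy in place of electronic energy moves the barrier, counted from the separated molecules, by 1.0 kcal/mol: the two values count as about the same.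

Free energy is the next kind, and here the saddle point stands at a barrier that comes to 35.6 kcal/mol in free energy (harmonic, 1 atm) above the separated molecules at ωB97M-V/def2-TZVP//B3LYP-D3(BJ)/def2-SVP in the gas phase. At B3LYP-D3(BJ)/def2-SVP in the gas phase, free energy (harmonic, 1 atm) in place of electronic energy raises the barrier, counted from the separated molecules, by 16.9 kcal/mol.

What do the low modes do? Their treatment yields a barrier that comes to 35.7 kcal/mol in free energy (low modes after Grimme, 1 atm) above the separated molecules at ωB97M-V/def2-TZVP//B3LYP-D3(BJ)/def2-SVP in the gas phase.

And the standard state? The harmonic treatment then has a barrier that comes to 33.7 kcal/mol in free energy (harmonic, 1 M) above the separated molecules at ωB97M-V/def2-TZVP//B3LYP-D3(BJ)/def2-SVP in the gas phase. The low-mode treatment has a barrier that comes to 33.8 kcal/mol in free energy (low modes after Grimme, 1 M) above the separated molecules at ωB97M-V/def2-TZVP//B3LYP-D3(BJ)/def2-SVP in the gas phase.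

Where does the step lead? The path ends with a reaction energy that comes to -33.3 kcal/mol in electronic energy between the minima at the two ends of the path at ωB97M-V/def2-TZVP//B3LYP-D3(BJ)/def2-SVP in the gas phase. The geometry method gives a reaction energy that comes to -28.7 kcal/mol in electronic energy between the minima at the two ends of the path at B3LYP-D3(BJ)/def2-SVP in the gas phase. The separate molecules show a reaction energy that comes to -35.4 kcal/mol in electronic energy between the separate, relaxed molecules of the two sides at ωB97M-V/def2-TZVP//B3LYP-D3(BJ)/def2-SVP in the gas phase. The blind forecast of -22.0 kcal/mol for the reaction energy in electronic energy between the separate, relaxed molecules of the two sides at ωB97M-V/def2-TZVP//B3LYP-D3(BJ)/def2-SVP in the gas phase came out 13.4 kcal/mol too high.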